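The bonds to name in `CC[C:3](=[O:1])/[CH:8]=[C:4](/C)[O:9][C:5](=O)COC(C)=O>>CC/[C:3]([O:1][C:5](=O)COC(C)=O)=[CH:8]/[C:4](C)=[O:9]` are O1-C5, which forms, and O9-C5, which breaks. The step drawn here, read from left to right, is a 1,5-shift of an acyl group between the two oxygens of an enol ester of a 1,3-dicarbonyl compound.

C5 is the carbonyl carbon of the acyl group, and it is bonded to O9 in the reactant and to O1 in the product. Between the two oxygens lie C3, C8 and C4. O1-C3 drops to a single bond, C3-C8 rises to a double bond, C8-C4 drops to a single bond, and C4-O9 rises to a double bond. C3 carries an ethyl group and C4 a methyl group, so the two sides are isomers and two different molecules.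

The saddle point and the minima on both sides were optimised at B3LYP-D3(BJ)/def2-SVP in gas phase. How high does the saddle point stand above the reactant, and how do the two isomers stand to each other? Energies are given in electronic energy at B3LYP-D3(BJ)/def2-SVP in the gas phase, unless something else is named, and a barrier is counted from the reactant at its lowest located minimum. The calculation arrives at a barrier in electronic energy above the reactant at its lowest located minimum at B3LYP-D3(BJ)/def2-SVP in the gas phase that comes to 14.9 kcal/mol. For the whole step it has a reaction energy in electronic energy between the separate, relaxed molecules of the two sides at B3LYP-D3(BJ)/def2-SVP in the gas phase that comes to 0.0 kcal/mol.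

What do these numbers become with another basis set under the same functional? Every further level here is a single point on the structures just named. The first such single point yields a barrier in electronic energy above the reactant at its lowest located minimum at B3LYP-D3(BJ)/6-31G(d)//B3LYP-D3(BJ)/def2-SVP in the gas phase that comes to 14.2 kcal/mol. The step as a whole comes out with a reaction energy in electronic energy between the separate, relaxed molecules of the two sides at B3LYP-D3(BJ)/6-31G(d)//B3LYP-D3(BJ)/def2-SVP in the gas phase that comes to -0.3 kcal/mol. In electronic energy in the gas phase, the change from B3LYP-D3(BJ)/def2-SVP to B3LYP-D3(BJ)/6-31G(d)//B3LYP-D3(BJ)/def2-SVP moves the barrier, counted from the reactant at its lowest located minimum, by 0.7 kcal/mol, which counts as about the same.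

And with the basis set of the optimisation kept and the functional exchanged? A further single point yields a barrier in electronic energy above the reactant at its lowest located minimum at PBE0-D3(BJ)/def2-SVP//B3LYP-D3(BJ)/def2-SVP in the gas phase that comes to 14.6 kcal/mol. For the step as a whole there is a reaction energy in electronic energy between the separate, relaxed molecules of the two sides at PBE0-D3(BJ)/def2-SVP//B3LYP-D3(BJ)/def2-SVP in the gas phase that comes to 0.3 kcal/mol. In electronic energy in the gas phase, the change from B3LYP-D3(BJ)/def2-SVP to PBE0-D3(BJ)/def2-SVP//B3LYP-D3(BJ)/def2-SVP moves the barrier, counted from the reactant at its lowest located minimum, by 0.3 kcal/mol, which counts as about the same.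

What remains is a level that exchanges functional and basis set in one move. On the same structures the calculation has a barrier in electronic energy above the reactant at its lowest located minimum at M06-2X/6-311+G(d,p)//B3LYP-D3(BJ)/def2-SVP in the gas phase that comes to 18.9 kcal/mol. The step as a whole carries a reaction energy in electronic energy between the separate, relaxed molecules of the two sides at M06-2X/6-311+G(d,p)//B3LYP-D3(BJ)/def2-SVP in the gas phase that comes to -0.1 kcal/mol. In electronic energy in the gas phase, the change from B3LYP-D3(BJ)/def2-SVP to M06-2X/6-311+G(d,p)//B3LYP-D3(BJ)/def2-SVP raises the barrier, counted from the reactant at its lowest located minimum, by 4.0 kcal/mol.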